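Given `C1CC([C:6](=[CH2:2])/[CH:1]=[CH:5]\[CH:11]=[CH:9]/[CH3:4])C1>>C1CC(/[C:6]([CH3:2])=[CH:1]/[CH:5]=[CH:11]\[CH:9]=[CH2:4])C1`, which bonds are made and broken, and how high is the barrier of this step in the calculation? As drawn, from left to right, this step is a [1,7]-sigmatropic hydrogen shift. H4-C2 has to be made and H4-C4 has to be broken. The reactant is an open-chain conjugated triene whose carbon backbone runs C2, C6, C1, C5, C11, C9, C4. Its three double bonds are C6-C2, C5-C1 and C9-C11, and the single bonds C1-C6 and C11-C5 link them. As drawn, C6 and C11 stand cis across C5-C1, and C5 and C4 stand cis across C9-C11. C4 is a methyl carbon bonded to C9, and H4 is one of its three hydrogens. C2 is a terminal methylene carbon with two hydrogens. C6 carries no hydrogen: its third substituent is a cyclobutyl group, a four-membered ring of saturated carbons joined to C6 through one ring carbon. C1, C5, C11 and C9 each carry one hydrogen and nothing else beyond the chain. H4 leaves C4 and arrives on C2, the other end of the backbone, in the same step. Along the backbone, single and double bonds swap places as drawn. C4-C9 rises to a double bond, C9-C11 drops to a single bond, C11-C5 rises to a double bond, C5-C1 drops to a single bond, C1-C6 rises to a double bond, and C6-C2 drops to a single bond. In the product the new double bonds are C4-C9, C11-C5 and C1-C6; C4 is now a terminal methylene carbon with two hydrogens, C2 is a methyl carbon bearing the former H4, and C6 still holds the four-membered ring. On geometries from B3LYP-D3(BJ)/def2-SVP throughout: electronic energies in the gas phase, with barriers from the reactant at its lowest located minimum. This step's barrier is 19.6 kcal/mol at B3LYP-D3(BJ)/def2-SVP and 21.9 kcal/mol at B3LYP-D3(BJ)/def2-TZVP: it moves by +2.3 kcal/mol. For that change the class's median is +2.2 kcal/mol over 210 steps computed alike; eight of ten lie between +1.7 kcal/mol and +2.8 kcal/mol; this step lies inside that span. For a next step of this class computed alike: add the class's median to the barrier at B3LYP-D3(BJ)/def2-SVP and allow for 0.6 kcal/mol: in eight of ten or more of these steps the sum lay that near the barrier at B3LYP-D3(BJ)/def2-TZVP. For this step too the sum came within the allowance: 21.8 kcal/mol, 0.1 kcal/mol from its barrier at B3LYP-D3(BJ)/def2-TZVP; without the median added the miss is 2.3 kcal/mol; this step is one of the 210 steps counted.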